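The forecaster could see the structures, the bonds that change, the level, the medium and what was asked. It could see no number of the calculation. I start where it started, with the drawing.

I write the step down: `CC(=O)O/[CH:2]=[CH:7]/[CH:3]=[CH2:6].C[C:4](C(=O)C(F)(F)F)=[CH2:5]>>CC(=O)O[C@H:2]1[CH:7]=[CH:3][CH2:6][CH2:5][C@@:4]1(C)C(=O)C(F)(F)F`. As drawn, from left to right, this step is a Diels-Alder reaction. Partner A is `[CH2:6]=[CH:3]/[CH:7]=[CH:2]/OC(C)=O`, which bears C2, C3, C6 and C7, and partner B is `[CH2:5]=[C:4](C)C(=O)C(F)(F)F`, which bears C4 and C5.

I read it atom by atom. C2 carries the acetoxy group and stands at one end of the chain C2, C7, C3, C6. C6 is a methylene end, and so is C5. C4 carries a methyl group and the trifluoroacetyl group. Two bonds form, C6-C5 and C2-C4, and they close a ring of six atoms in the product. C3-C7 rises to a double bond. C6-C3 drops to a single bond, and so do C7-C2 and C5-C4. That much is fixed by the drawing, and I commit to it.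

Now the forecaster's reasoning. The forecaster reasoned that the acetoxy group on C2 would push electron density through the diene, and that this would make C6 the most nucleophilic carbon. The forecaster reasoned that the trifluoroacetyl group would pull density out of the alkene and make C5 the most electrophilic carbon. It concluded that C6-C5 should be the shorter contact at the transition state. It reasoned that C2-C4 would stay long because that bond would join two substituted carbons. It thought that the new quaternary centre at C4 would keep that contact long as well. The barrier should be kept down by the activated alkene and the electron-rich diene. The forecaster expected the quaternary centre to add some energy to it. The forecaster judged that the transition state would be early, with one contact long and the other only partly formed.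

Now the calculation. I go to the saddle point, which has a single imaginary frequency of 445i cm-1. I take the contact between the two methylene ends. The calculation places C6-C5 at 2.01 Å at the transition state. The forecast of 2.15 Å for C6-C5 was 0.14 Å too long, which counts as a hit. Then the other contact: the optimised structure has C2-C4 at 2.94 Å. The forecast of 2.50 Å for C2-C4 was 0.44 Å too short. For scale, I set beside them C6-C5 at 1.54 Å at the product end of the path and C2-C4 at 1.58 Å.

Lengths are one measure. Bond orders are the next. Here by bond order is meant the Wiberg bond order in the IAO basis, by charge the IAO charge, at B3LYP-D3(BJ)/def2-SVP. The saddle point carries a C6-C5 bond order of 0.49 at the transition state and a C2-C4 bond order of 0.11. Along the chain of partner A I read a C6-C3 bond order of 1.43, a C3-C7 bond order of 1.31 and a C7-C2 bond order of 1.58. On partner B I read a C5-C4 bond order of 1.39. C6-C5 stands at 48% of its change in bond order, and C2-C4 stands at 12% of its change in bond order. On average the two forming bonds stand at 30% of their change in bond order. The blind forecast that the transition state would be early holds: the saddle point is early.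

What does the path look like? The path runs in two stages through a single transition state, with no minimum between them. Along the path C6-C5 changes before C2-C4. The imaginary mode gives one more view: C6-C5 makes up 96% of the stretching of the two forming bonds in the imaginary mode.

Next, the charge. Partner A has given up 0.19 e of charge at the transition state, and partner B has taken up 0.19 e of charge at the transition state.

Now I need energies. Unless the sentence names something else, read every energy as electronic energy at ωB97M-V/def2-TZVP on geometries from B3LYP-D3(BJ)/def2-SVP in the gas phase and every barrier as measured from the separated molecules. The frontier orbitals come next: the gap from the HOMO of partner B to the LUMO of partner A at B3LYP-D3(BJ)/def2-SVP, 6.7 eV, is larger than the gap from the HOMO of partner A to the LUMO of partner B at B3LYP-D3(BJ)/def2-SVP, 3.8 eV. What does it cost to bend the partners into their saddle-point shapes? The electronic distortion energy of partner A at B3LYP-D3(BJ)/def2-SVP in the gas phase, 13.2 kcal/mol, and that of partner B, 13.3 kcal/mol, are about the same. Against that cost stands an electronic interaction energy of -22.3 kcal/mol between the two distorted partners at the transition state at B3LYP-D3(BJ)/def2-SVP in the gas phase.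

The step as a whole comes to a reaction energy of -43.3 kcal/mol at ωB97M-V/def2-TZVP//B3LYP-D3(BJ)/def2-SVP in the gas phase, in electronic energy, between the separate, relaxed molecules of the two sides. For the climb itself, I begin with a barrier of 4.1 kcal/mol at B3LYP-D3(BJ)/def2-SVP in the gas phase, in electronic energy, above the separated molecules. Then I take a barrier of 13.4 kcal/mol at ωB97M-V/def2-TZVP//B3LYP-D3(BJ)/def2-SVP in the gas phase, in electronic energy, above the separated molecules. The blind forecast of 16.0 kcal/mol for the barrier in electronic energy above the separated molecules at ωB97M-V/def2-TZVP//B3LYP-D3(BJ)/def2-SVP in the gas phase was 2.6 kcal/mol too high.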